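I begin with what the forecaster could see, and what it could not. It had the structures, the bonds that change, the level and the medium. Every number of the calculation stayed hidden from it. So I start where it started, with the drawing. I write the step down: `O=[N+]([O-])/[CH:8]=[CH:5]/[CH:2]=[CH2:9].C/[N:4]=[CH:6]/C1CCC1>>C[N:4]1[C@@H:8]([N+](=O)[O-])[CH:5]=[CH:2][CH2:9][C@@H:6]1C1CCC1`

The step drawn here, read from left to right, is a hetero-Diels-Alder reaction of a diene with a heterodienophile.

Partner A is `[CH2:9]=[CH:2]/[CH:5]=[CH:8]/[N+](=O)[O-]`, which bears C2, C5, C8 and C9, and partner B is `C/[N:4]=[CH:6]/C1CCC1`, which bears N4 and C6.

I read the drawing atom by atom. On partner A the nitro group stands on C8, and C9 is the bare methylene end. Partner B carries a methyl group on N4 and a cyclobutyl ring on C6. Two bonds form, C9-C6 and C8-N4, so a ring of six atoms closes. C2-C5 rises to a double bond. C9-C2 drops to a single bond. C5-C8 drops to a single bond. C6-N4 drops to a single bond. That much is settled by the drawing alone.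

Now the forecaster's line of thought. The forecaster reasoned that the nitro group would make partner A the electron acceptor. It reasoned that partner B would donate through the lone pair and the nitrogen end of its double bond. The forecaster expected N4 to lead the attack at C8. It thought that C9 and C5 would be the most electron-poor carbons, not C8. It judged that C9 meeting the electrophilic C6 would be a poor pairing. The forecaster concluded that neither new bond would have a well-matched partner. It expected a high barrier from this mismatch, and it reasoned that the nitro group would help only in a general way. The forecaster expected a shorter distance for C8-N4 than for C9-C6. The forecaster inferred from the degree of bond formation that the transition state would be central.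

Now the calculation. How high is the climb? Unless something else is named, barriers are counted from the separated molecules and given in electronic energy, in the gas phase, at ωB97M-V/def2-TZVP//B3LYP-D3(BJ)/def2-SVP. The geometry's own method comes with a barrier of 16.3 kcal/mol at B3LYP-D3(BJ)/def2-SVP in the gas phase, in electronic energy, above the separated molecules. The figure I settle on is a barrier of 21.6 kcal/mol at ωB97M-V/def2-TZVP//B3LYP-D3(BJ)/def2-SVP in the gas phase, in electronic energy, above the separated molecules. The blind forecast of 27.0 kcal/mol for the barrier in electronic energy above the separated molecules at ωB97M-V/def2-TZVP//B3LYP-D3(BJ)/def2-SVP in the gas phase turned out 5.4 kcal/mol too high.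

I note the whole step next, which comes with a reaction energy of -37.1 kcal/mol at ωB97M-V/def2-TZVP//B3LYP-D3(BJ)/def2-SVP in the gas phase, in electronic energy, between the separate, relaxed molecules of the two sides.

On to the saddle point. The path runs in one stage. This saddle point is the exo one, with cyclobutyl as the reference group, and it has a single imaginary frequency of 509i cm-1. Of the stretching of the two forming bonds in the imaginary mode, C8-N4 makes up 74%.

I take the distances one bond at a time. The optimised structure has a C9-C6 distance of 2.45 Å at the transition state. The forecast of 2.45 Å for C9-C6 turned out exactly right, which counts as a hit. The other forming bond stands at a C8-N4 distance of 1.86 Å. The forecast of 2.05 Å for C8-N4 turned out 0.19 Å too long. For scale, I set beside them a C9-C6 distance of 1.54 Å at the product end of the path and a C8-N4 distance of 1.45 Å.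

What does it cost to bend the partners into this shape? The electronic distortion energy of partner A at B3LYP-D3(BJ)/def2-SVP in the gas phase, 23.3 kcal/mol, is larger than that of partner B, 7.5 kcal/mol. Against that stands an electronic interaction energy of -14.6 kcal/mol between the two distorted partners at the transition state at B3LYP-D3(BJ)/def2-SVP in the gas phase.

Next I want charges and bond orders, so I fix their meaning: the charges are IAO charges and the bond orders are of Wiberg's kind, in the IAO basis, at B3LYP-D3(BJ)/def2-SVP. Does charge move between the partners? Partner B has given up 0.12 e of charge at the transition state, and partner A has taken up 0.12 e of charge at the transition state. At the nitrogen I find N4 with a charge of -0.26 e at the reactant end of the path and N4 with a charge of -0.19 e at the transition state.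

Now the bonds themselves. The new pair shows a C9-C6 bond order of 0.28 and a C8-N4 bond order of 0.52. Within partner A I read a C2-C5 bond order of 1.38, a C9-C2 bond order of 1.56 and a C5-C8 bond order of 1.33. Within partner B I read a C6-N4 bond order of 1.53.

How far has each new bond come? C9-C6 stands at 28% of its change in bond order. C8-N4 stands at 51% of its change in bond order. C8-N4 is further along than C9-C6 at the transition state. On average the two forming bonds stand at 39% of their change in bond order at the transition state. The blind forecast that the transition state would be central does not hold: the transition state is early.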